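Which bonds have to be made and broken between the labelled atoms in `C1CC1[C:7]([CH:3]=[C:2]=[O:5])=[O:4].CS(=O)(=O)/[N:8]=[CH:9]/C>>CS(=O)(=O)[N:8]1[C:2](=[O:5])[CH:3]=[C:7](C2CC2)[O:4][C@H:9]1C`, and what do the structures on each side contain?

As drawn, from left to right, this step is a [4+2] cycloaddition of an alpha-oxoketene with an imine to a 2,3-dihydro-1,3-oxazin-4-one.

The bonds to be made are O4-C9 and C2-N8, and each of these two new bonds joins an atom of one reactant to an atom of the other. None of the drawn connections is severed. Instead, C9-N8, O4-C7 and C3-C2 each drop to a single bond, and C7-C3 rises to a double bond.

In the alpha-oxoketene, C2 is the ketene carbon, doubly bonded to both O5 and C3. C3 carries one hydrogen and is joined to C7, a ketone carbon that bears O4 and a cyclopropyl group. The other reactant is an imine: N8 carries a methanesulfonyl group, and C9 carries a methyl group and one hydrogen.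

The product is a single molecule with a six-membered ring. Its ring atoms run N8, C2, C3, C7, O4, C9, and C9 is bonded back to N8. In this ring, C2 is a carbonyl carbon bearing O5, and O4 is an oxygen between C7 and C9. N8 has three bonds, to C2, to C9 and to the sulfur of the methanesulfonyl group. C9 is the one stereocentre of the product, and the drawing gives it a single configuration.

The energies are electronic, in the gas phase; one set of geometries, optimised at B3LYP-D3(BJ)/def2-SVP, serves both levels; a reaction energy is the difference between the separate, relaxed molecules of the two sides.

From B3LYP-D3(BJ)/def2-SVP to ωB97M-V/def2-TZVP this step's reaction energy goes from -38.9 kcal/mol to -32.6 kcal/mol; that is a shift of +6.3 kcal/mol.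

For this class (40 counted steps), the same change of level shifts the reaction energy by +5.5 kcal/mol in the median, by +2.3 kcal/mol to +6.3 kcal/mol in eight of ten; among those counted, this step lies at the upper end of that span.

For a further step of this class, the estimate of the reaction energy at ωB97M-V/def2-TZVP is the value at B3LYP-D3(BJ)/def2-SVP plus 5.5 kcal/mol; 3.2 kcal/mol is the margin, that span's farthest reach from its median; the margin tells how well the one level can stand in for the other in this class, not how accurate either is.

For this step the rule yields -38.9 kcal/mol plus 5.5 kcal/mol, that is -33.4 kcal/mol; the value computed at ωB97M-V/def2-TZVP is -32.6 kcal/mol; the two values lie 0.8 kcal/mol apart, inside the margin.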